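Start with what the drawn structures show. In `C[C:2](C)=[NH:8]` the carbon C2 carries two methyl groups and is doubly bonded to N8, which bears one hydrogen. In `[H]/[N:6]=[C:4](/C)N` the carbon C4 carries one methyl group and one amino group and is doubly bonded to N6, which again bears one hydrogen. The product `C[C:2]1(C)[NH:8][C:4](C)(N)[NH:6]1` is a ring of two carbons and two nitrogens in alternation. To get there, C4-N8 forms and N6-C2 forms, while C4-N6 drops to a single bond and C2-N8 drops to a single bond. At the saddle point the reacting atoms C2, N8, C4 and N6 form a ring of four atoms.

What has to be known before any height is quoted? The convention: unless something else is named, an energy here is an electronic energy at B3LYP-D3(BJ)/def2-SVP in the gas phase, and a barrier is counted from the separated molecules. The saddle point and the minima on both sides were optimised at B3LYP-D3(BJ)/def2-SVP, and every other level named below is a single point on those structures.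

How far does the barrier of this step depend on the level chosen? Which way does each change of level go, and by how much?

Take the two other levels in turn. For the same functional and basis set without the D3(BJ) term, going from B3LYP-D3(BJ)/def2-SVP to B3LYP/def2-SVP//B3LYP-D3(BJ)/def2-SVP, in electronic energy in the gas phase, raises the barrier, counted from the separated molecules, by 6.9 kcal/mol. For the remaining level, going from B3LYP-D3(BJ)/def2-SVP to ωB97M-V/def2-TZVP//B3LYP-D3(BJ)/def2-SVP, in electronic energy in the gas phase, raises the barrier, counted from the separated molecules, by 1.4 kcal/mol.

And the heights themselves? At the geometry's own level the calculation finds a 44.7 kcal/mol barrier in electronic energy above the separated molecules at B3LYP-D3(BJ)/def2-SVP in the gas phase. Next in the order stands a 51.6 kcal/mol barrier in electronic energy above the separated molecules at B3LYP/def2-SVP//B3LYP-D3(BJ)/def2-SVP in the gas phase. The third entry for this saddle point is a 46.1 kcal/mol barrier in electronic energy above the separated molecules at ωB97M-V/def2-TZVP//B3LYP-D3(BJ)/def2-SVP in the gas phase.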